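In `O=[N+]([O-])c1cccc([CH2:8][C:1]Cl)c1>>O=[N+]([O-])c1cccc(/[CH:8]=[CH:1]/Cl)c1`, H8-C1 forms. H8-C8 breaks. The step drawn here, read from left to right, is a 1,2-shift of hydrogen in a singlet carbene. The reactant `O=[N+]([O-])c1cccc([CH2:8][C:1]Cl)c1` is built on a six-membered benzene ring with two substituents, and one ring carbon stands between them. One substituent is the nitro group, drawn with a formal positive charge on nitrogen and a formal negative charge on one oxygen, so the molecule as a whole is neutral. The other substituent is a two-carbon chain joined to the ring through C8. C8 is a methylene carbon: it bears the ring, C1, H8 and a second hydrogen, and that second hydrogen stays on C8 through the step. C1, the end of the chain, is the carbene carbon. It is bonded to C8 and to chlorine, and it carries no hydrogen. Neither reacting carbon belongs to the ring, and the nitro group stands on a ring carbon of its own, apart from the chain. The ring and the nitro group are drawn alike on both sides of the reaction. H8 is the one atom that changes partners, passing from C8 to the neighbouring C1. In the product `O=[N+]([O-])c1cccc(/[CH:8]=[CH:1]/Cl)c1`, C8-C1 rises to a double bond. C1 now bears chlorine and the former H8, C8 bears the ring and one hydrogen, and the ring and chlorine are drawn on opposite sides of the new double bond. Barriers from the reactant at its lowest located minimum, in electronic energy, in the gas phase, on geometries optimised at B3LYP-D3(BJ)/def2-SVP. At B3LYP-D3(BJ)/def2-SVP this step's barrier is 9.2 kcal/mol, at ωB97M-V/def2-TZVP 8.8 kcal/mol: a move by -0.4 kcal/mol. Eight of ten of the 117 steps of its class computed alike show a move between -0.7 kcal/mol and +2.2 kcal/mol, with a median of +0.8 kcal/mol: this step lies inside that span. What to allow for on a next step of this class computed alike: 1.5 kcal/mol around the barrier at B3LYP-D3(BJ)/def2-SVP with the class's median added, as in eight of ten or more of these steps. For this step too the sum came within the allowance: 10.0 kcal/mol, 1.2 kcal/mol from its barrier at ωB97M-V/def2-TZVP; without the median added the miss is 0.4 kcal/mol; this step is one of the 117 steps counted.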